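`C[C:8](C)=[O+:9][O-:3].FC(F)C(C[OH:6])C(F)F`

Two methyl groups sit on the reacting carbon of the first molecule: C8 in `C[C:8](C)=[O+:9][O-:3]` carries both of them and is doubly bonded to O9. O9 bears the formal positive charge and is joined to the terminal oxygen O3, which bears the formal negative charge. In the second molecule, `[OH:6]CC(C(F)F)C(F)F`, O6 holds H6 and is bonded to a methylene end. The carbon next to that methylene bears two difluoromethyl groups and a hydrogen.

With labels on the reacting atoms, the step is drawn as `C[C:8](C)=[O+:9][O-:3].FC(F)C(C[OH:6])C(F)F>>C[C:8](C)([O:9][OH:3])[O:6]CC(C(F)F)C(F)F`. As drawn, from left to right, this step is an addition of the O-H bond of a single water or alcohol molecule across a carbonyl oxide, computed in the gas phase.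

Comparing the two sides of the arrow, two bonds form, C8-O6 and O3-H6, and one breaks, O6-H6. C8-O9 drops to a single bond. H6 thus passes from O6 to O3, while O9 stays joined to both C8 and O3. C8 ends with four single bonds, to its two methyl carbons, to O9 and to O6, and the drawn product carries no formal charges.

What the drawing leaves open is the course of these changes along the path. For the numbers that come, the level is B3LYP-D3(BJ)/def2-SVP in the gas phase, the energies are given in electronic energy and a barrier is counted from the complex of the two partners, unless something else is named. By bond order is meant the Wiberg bond order in the IAO basis, by charge the IAO charge.

Take C8-O6, O3-H6 and O6-H6, the three bonds drawn as changing, on the climb. Once 24% of the stretch of the path in which the bonds change lies behind, the electronic energy at B3LYP-D3(BJ)/def2-SVP in the gas phase has come to 10.2 kcal/mol above the complex of the two partners; C8-O6 measures 2.12 Å (bond order 0.22), O3-H6 measures 1.53 Å (0.22), O6-H6 measures 1.04 Å (0.66).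

Where does the transition state lie? The transition state comes at 36% of the stretch of the path in which the bonds change. Judged by how far the bond changes have come at the transition state, 30% on average (under 40% early, over 60% late), the transition state is early; the per cent of the stretch says where it lies on the way, which is another measure.

How high does the path climb there? The calculation gives a barrier of 11.1 kcal/mol above the complex of the two partners, in electronic energy at B3LYP-D3(BJ)/def2-SVP in the gas phase. Beside it stands a barrier of 10.7 kcal/mol above the complex of the two partners, in electronic energy at ωB97M-V/def2-TZVP//B3LYP-D3(BJ)/def2-SVP in the gas phase.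

Does H6 leave O6 and reach O3 one after the other, or do O3-H6 and O6-H6 move together? Along the path O3-H6 and O6-H6 change together. At the transition state, O3-H6 and O6-H6 are about equally far along.

And where along the stretch does each of the three bonds reach its midpoint? C8-O6 is half changed at 45% of the stretch of the path in which the bonds change, O3-H6 is half changed at 43% of that stretch and O6-H6 is half changed at 44% of that stretch.

The three bonds C8-O6, O3-H6 and O6-H6 can then be looked at once more, on the other side of the transition state. Once 96% of the stretch of the path in which the bonds change lies behind, the electronic energy at B3LYP-D3(BJ)/def2-SVP in the gas phase has come to 16.2 kcal/mol below the complex of the two partners; C8-O6 measures 1.47 Å (bond order 0.90), O3-H6 measures 0.98 Å (0.78), O6-H6 measures 1.78 Å (0.09).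

From the point at 96% of that stretch the energy has 5.8 kcal/mol yet to fall to the minimum at the product end of the path. The calculation finds a reaction energy of -22.0 kcal/mol between the minima at the two ends of the path, in electronic energy at B3LYP-D3(BJ)/def2-SVP in the gas phase.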